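`[CH:7]#[CH:2].c1ccc2c(c1)O[BH:4]O2`

At boron, B4 carries the hydrogen H4 and two oxygen atoms. Those oxygens tie B4 into a five-membered ring of boron, two oxygens and two carbons, and that ring is fused to a benzene ring. The other molecule is ethyne, whose carbons C7 and C2 are joined by a triple bond and each bear one hydrogen, with no further group on either end.

What is the step as drawn? It is `[CH:7]#[CH:2].c1ccc2c(c1)O[BH:4]O2>>c1ccc2c(c1)O[B:4]([CH:7]=[CH2:2])O2`. The step drawn here, read from left to right, is a hydroboration of an alkyne by a free monomeric borane, boron and hydrogen adding to one side over four centres.

Which bonds change, and between which atoms? C7-B4 forms, C2-H4 forms, and B4-H4 breaks. Each carbon of ethyne gains one new bond, and H4 passes from boron to C2.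

What is new in the product? Boron now bears a two-carbon chain: C7 carries B4 and one hydrogen, C2 carries the former H4 and a second hydrogen, and a double bond joins C7 and C2.

Electronic energies in the gas phase, barriers from the separated molecules; both levels on geometries from B3LYP-D3(BJ)/def2-SVP. This step's barrier reads 34.0 kcal/mol at B3LYP/def2-SVP and 30.1 kcal/mol at B3LYP-D3(BJ)/def2-SVP, a move by -3.9 kcal/mol. Among the 67 steps of its class computed alike the median move is -6.1 kcal/mol; between -8.1 kcal/mol and -5.0 kcal/mol lie eight of ten: this step lies over the upper end of that span. To estimate the barrier at B3LYP-D3(BJ)/def2-SVP of a next step computed alike, take its barrier at B3LYP/def2-SVP, add the median of the class and keep 2.0 kcal/mol as allowance; eight of ten or more of the counted steps lay inside. Left as it stands, this step's 34.0 kcal/mol at B3LYP/def2-SVP lies 3.9 kcal/mol from its barrier at B3LYP-D3(BJ)/def2-SVP; with the median added the sum reads 27.9 kcal/mol and misses by 2.2 kcal/mol: outside the allowance. This step is one of the 67 steps counted.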